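`C[C@H]1N[C@:1]1(C)[C:9]#[N:7]`

A: Two bonds carry this step. C1-C9 breaks, and C1-N7 forms. The reactant is `C[C@H]1N[C@:1]1(C)[C:9]#[N:7]`, a three-membered ring of two carbons and one nitrogen, with a methyl group and the cyano group on C1.

B: And the product?

A: `[C-:9]#[N+:7][C@@:1]1(C)N[C@@H]1C`. The same ring and the same methyl groups, but the two-atom unit is now attached through N7. As drawn, N7 bears a positive formal charge and C9 a negative one. The labelled reaction is `C[C@H]1N[C@:1]1(C)[C:9]#[N:7]>>C[C@H]1N[C@:1]1(C)[N+:7]#[C-:9]`.

B: The triple bond between C9 and N7 is drawn on both sides, then, and the ring bonds are untouched. What do we want to know?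

A: How high is the saddle point for this turn of the cyano group? How does that number differ between the levels we have? And what does the reaction energy come to at each?

B: Where do the structures come from?

A: The saddle point and the minima on both sides were optimised at B3LYP-D3(BJ)/def2-SVP; every other level is a single point on those structures. One convention for the energies: unless something else is named, an energy here is an electronic energy at B3LYP-D3(BJ)/def2-SVP in the gas phase, and a barrier is counted from the minimum at the reactant end of the path.

B: Start with the geometry's own level.

A: There the calculation finds a 59.2 kcal/mol barrier in electronic energy above the minimum at the reactant end of the path at B3LYP-D3(BJ)/def2-SVP in the gas phase.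

B: Next, the level without the dispersion term in its name.

A: That single point yields a 59.7 kcal/mol barrier in electronic energy above the minimum at the reactant end of the path at B3LYP/def2-SVP//B3LYP-D3(BJ)/def2-SVP in the gas phase.

B: And the third level?

A: It returns a 55.3 kcal/mol barrier in electronic energy above the minimum at the reactant end of the path at ωB97M-V/def2-TZVP//B3LYP-D3(BJ)/def2-SVP in the gas phase.

B: Now the reaction energies, in the same order of levels.

A: For the geometry's own level we have a reaction energy of 17.8 kcal/mol in electronic energy between the minima at the two ends of the path at B3LYP-D3(BJ)/def2-SVP in the gas phase.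

B: Go on.

A: Then comes a reaction energy of 18.0 kcal/mol in electronic energy between the minima at the two ends of the path at B3LYP/def2-SVP//B3LYP-D3(BJ)/def2-SVP in the gas phase.

B: And the remaining one?

A: Here the result is a reaction energy of 18.3 kcal/mol in electronic energy between the minima at the two ends of the path at ωB97M-V/def2-TZVP//B3LYP-D3(BJ)/def2-SVP in the gas phase.

B: Back to the barrier. What are the shifts against the level of the optimisation?

A: In electronic energy in the gas phase, the change from B3LYP-D3(BJ)/def2-SVP to B3LYP/def2-SVP//B3LYP-D3(BJ)/def2-SVP moves the barrier, counted from the minimum at the reactant end of the path, by 0.5 kcal/mol, which counts as about the same.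

B: And for the other level?

A: In electronic energy in the gas phase, the change from B3LYP-D3(BJ)/def2-SVP to ωB97M-V/def2-TZVP//B3LYP-D3(BJ)/def2-SVP lowers the barrier, counted from the minimum at the reactant end of the path, by 3.9 kcal/mol.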